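Student: In `C[C:3](=[CH2:1])[NH:7][OH:4]>>C[C:3]([CH3:1])=[NH+:7][O-:4]`, which carbon atom of the alkene group is most negative at the transition state of the three places?

Tutor: The reactant as drawn is an enamine whose nitrogen bears a hydroxyl group, and beside that nitrogen sits a carbon with a methyl group and a terminal methylene group. The product is drawn with two methyl groups on that carbon, a positive nitrogen and a negative oxygen. One bond forms, C1-H4, and one bond breaks, O4-H4.

The IAO charges on the named atoms, at B3LYP-D3(BJ)/def2-SVP, in e, each at the reactant end of the path, at the transition state and at the product end: N7 -0.16, -0.01, 0.14; C3 0.11, 0.15, 0.07; C1 -0.40, -0.51, -0.40; H4 0.33, 0.24, 0.16; O4 -0.43, -0.46, -0.51.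

C1 is the terminal methylene carbon of the double bond, the one that becomes a methyl carbon in the product, and C1 is more negative at the transition state than at either end of the path: by 0.11 e than at the reactant end, by 0.11 e than at the product end. N7 is the nitrogen between the central carbon and the hydroxyl oxygen, drawn neutral on the left and with a formal positive charge on the right; on the way to the transition state N7 has become more positive by 0.15 e: the largest such shift among the named atoms.

Bond by bond, the Wiberg order (IAO basis, at B3LYP-D3(BJ)/def2-SVP) at the reactant end of the path, the transition state, the product end: C1-H4 0.02, 0.45, 0.94; O4-H4 0.85, 0.44, 0.02; N7-C3 1.12, 1.41, 1.53; C3-C1 1.79, 1.31, 1.04.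

The synchronicity at the transition state is 0.98: it is counted only over the bonds that form or break (C1-H4 and O4-H4), not over those that only change their order, and 1 would mean that all of them have gone through the same share of their change in bond order.

O4-H4 is the bond of the hydroxyl group on nitrogen. O4-H4 makes up 56% of the stretching of the two forming and breaking bonds in the transition state's imaginary mode (1655i cm-1): the largest share.

Two of the changing bonds end at C1, the one to the arriving hydrogen and the one to the central carbon.

Reactant end of the path, transition state, product end: in that order, the sum of the Wiberg orders of the changing bonds that end at one atom: C1 (C1-H4 and C3-C1): 1.81, 1.76, 1.98, the transition state's neither the lowest nor the highest of the three by as much as 0.10.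

Where a labelled atom with two or more changing bonds is more negative at the transition state than at either end of the path, the sum of these bonds' orders is lowest at the transition state, by 0.10 or more against both ends, in 95 of every 100 such atoms in the steps computed for this set as this one was, neither lowest nor highest by that much in 5, and highest in 0; C1 belongs to the 5 in which it is neither.

For the passage of H4 from the hydroxyl oxygen to the methylene carbon the calculation gives a barrier of 27.5 kcal/mol in electronic energy above the minimum at the reactant end of the path at ωB97M-V/def2-TZVP//B3LYP-D3(BJ)/def2-SVP in the gas phase.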